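`C/[N:7]=[C:9](\c1ccccn1)[O:4][c:3]1ccccc1>>C[N:7]([C:9](c1ccccn1)=[O:4])[c:3]1ccccc1`

`CCC/[C:9](=[N:7]\C)[O:4][c:3]1ccccc1>>CCC[C:9]([N:7](C)[c:3]1ccccc1)=[O:4]`

Each of the two reactions drawn here, read from left to right, is a Chapman rearrangement.

One change separates the two structures: the group on C9. In the 2-pyridyl member that group is a six-membered ring holding one ring nitrogen, joined to C9 through the ring carbon right next to that nitrogen. In the propyl member it is a straight chain of three carbons, joined to C9 through its methylene end. The rest of the two reactants is identical. Each is an aryl imidate: C9 carries O4 by a single bond and N7 by a double bond, N7 carries a methyl group, and O4 carries a phenyl ring through its ring carbon C3.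

In both members, C3-N7 forms and C3-O4 breaks, and the phenyl ring ends up on N7, still attached through C3. In the same step, O4-C9 rises to a double bond and C9-N7 drops to a single bond. C9 forms no bond and breaks none, but it is bonded directly to O4 and N7, the two atoms that exchange C3. The varied group therefore sits next to the reacting atoms, and its own bond to C9 stays intact.

The products are tertiary amides: N7 carries the methyl group, the phenyl ring and the carbonyl carbon C9, with O4 as the carbonyl oxygen. C9 keeps the 2-pyridyl ring in one product and the propyl chain in the other.

Both media use one set of geometries, optimised in the gas phase; both members' barriers are counted from the reactant at its lowest located minimum; electronic energy and the level B3LYP-D3(BJ)/def2-SVP apply to every barrier here; which barrier is the lower is said only for gaps over 1.0 kcal/mol. The 2-pyridyl member's barrier stands at 39.1 kcal/mol and the propyl member's at 40.9 kcal/mol in the gas phase: the two lie 1.8 kcal/mol apart, and the 2-pyridyl member has the lower barrier. In a conductor-like polarizable continuum model of toluene, the 2-pyridyl member has a barrier of 38.3 kcal/mol and the propyl member one of 39.8 kcal/mol; the gap is 1.5 kcal/mol, and the lower barrier is the 2-pyridyl member's. Going from the gas phase to the conductor-like model of toluene, the barrier of the 2-pyridyl member moves by -0.8 kcal/mol, that of the propyl member by -1.1 kcal/mol; with its sign, as the propyl member's barrier less the 2-pyridyl member's, the gap reads +1.8 kcal/mol and then +1.5 kcal/mol: a move of 0.3 kcal/mol. Over 178 counted pairs, made of 132 reactions of this class, 1.1 kcal/mol is the median size of a barrier's move and 0.4 kcal/mol that of a gap's; eight of ten gaps move by 0.8 kcal/mol or less; counted over the 99 pairs whose gap is called in the gas phase: the same order in the conductor-like model of toluene in 85, the other order in none, too close to call in 14; this pair is one of those counted. As for a further pair of this class, the gap in the conductor-like model of toluene is estimated as the gap in the gas phase, plus or minus 0.8 kcal/mol in eight cases of ten; a barrier by itself moves by 1.1 kcal/mol in the median, at least twice as far as a gap (0.4 kcal/mol); these numbers are on the change of medium alone, not on how true the continuum model is. For this pair the gap's move is 0.3 kcal/mol: within the 0.8 kcal/mol that covers eight cases of ten; and the order stands: the lower barrier is the 2-pyridyl member's in the gas phase and in the conductor-like model of toluene.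

How often such an estimate holds was counted on some computed cases of the class; for further cases it may hold less often.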